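One bond has to form and one has to break in `CC(C)C/[C:5]([CH2:1]C(C)C)=[O+:7]/[O-:3]>>CC(C)C/[C:5](=[CH:1]\C(C)C)[O:7][OH:3]`: H1-O3 forms, H1-C1 breaks. I read the rest off the structures. C1-C5 rises to a double bond. C5-O7 drops to a single bond. O3 carries the negative formal charge on the left, and O7 the positive one. On the right both are neutral. H1 moves from C1 to O3. As drawn, from left to right, this step is a 1,4-shift of a hydrogen from the syn alkyl group of a carbonyl oxide to its end oxygen.

Which number do I call the barrier of this step? How high is the saddle point in each kind of energy? How far does that height move when I change the level?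

I fix my convention before any number. Energies are given in electronic energy at ωB97M-V/def2-TZVP//B3LYP-D3(BJ)/def2-SVP in the gas phase, unless something else is named, and a barrier is counted from the reactant at its lowest located minimum. I begin at the saddle point itself, where the calculation finds a barrier in electronic energy above the reactant at its lowest located minimum at ωB97M-V/def2-TZVP//B3LYP-D3(BJ)/def2-SVP in the gas phase that comes to 16.6 kcal/mol.

Now I walk through the kinds of energy, one at a time. Zero-point vibration comes in, and the step shows a barrier in electronic energy with zero-point energy above the reactant at its lowest located minimum at ωB97M-V/def2-TZVP//B3LYP-D3(BJ)/def2-SVP in the gas phase that comes to 13.8 kcal/mol. The enthalpy of activation is the enthalpy difference between the saddle point and the reactant. For that quantity I write a barrier in enthalpy above the reactant at its lowest located minimum at ωB97M-V/def2-TZVP//B3LYP-D3(BJ)/def2-SVP in the gas phase that comes to 13.5 kcal/mol. Then I turn to free energy, and the step carries a barrier in free energy (harmonic, 1 atm) above the reactant at its lowest located minimum at ωB97M-V/def2-TZVP//B3LYP-D3(BJ)/def2-SVP in the gas phase that comes to 14.3 kcal/mol. Next I change the treatment of the low modes, which leaves me with a barrier in free energy (low modes after Grimme, 1 atm) above the reactant at its lowest located minimum at ωB97M-V/def2-TZVP//B3LYP-D3(BJ)/def2-SVP in the gas phase that comes to 14.1 kcal/mol. The standard state is my last switch. At the new standard state, the harmonic treatment gives a barrier in free energy (harmonic, 1 M) above the reactant at its lowest located minimum at ωB97M-V/def2-TZVP//B3LYP-D3(BJ)/def2-SVP in the gas phase that comes to 14.3 kcal/mol. The low-mode treatment at that state gives a barrier in free energy (low modes after Grimme, 1 M) above the reactant at its lowest located minimum at ωB97M-V/def2-TZVP//B3LYP-D3(BJ)/def2-SVP in the gas phase that comes to 14.1 kcal/mol.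

Now the level of theory. On the geometries optimised at B3LYP-D3(BJ)/def2-SVP, the saddle point's and those of the minima on both sides, the barrier in electronic energy above the reactant at its lowest located minimum in the gas phase comes to 16.7 kcal/mol at B3LYP-D3(BJ)/def2-SVP, 18.9 kcal/mol at M06-2X/6-31G(d), 17.8 kcal/mol at M06-2X/def2-TZVP, 18.5 kcal/mol at ωB97X-D/6-311+G(d,p) and 16.6 kcal/mol at ωB97M-V/def2-TZVP. Two shifts I record. Set against B3LYP-D3(BJ)/def2-SVP, M06-2X/6-31G(d)//B3LYP-D3(BJ)/def2-SVP raises the barrier, counted from the reactant at its lowest located minimum, by 2.2 kcal/mol, both in electronic energy in the gas phase. Set against B3LYP-D3(BJ)/def2-SVP, ωB97X-D/6-311+G(d,p)//B3LYP-D3(BJ)/def2-SVP raises the barrier, counted from the reactant at its lowest located minimum, by 1.8 kcal/mol, both in electronic energy in the gas phase.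

The path closes with a -17.5 kcal/mol reaction energy in electronic energy between the minima at the two ends of the path at B3LYP-D3(BJ)/def2-SVP in the gas phase. The same path shows a -19.8 kcal/mol reaction energy in electronic energy between the minima at the two ends of the path at ωB97M-V/def2-TZVP//B3LYP-D3(BJ)/def2-SVP in the gas phase.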